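`O=[C:2]([CH:8]=[N+:9]=[N-:7])[CH2:3]C(F)(F)F`

The carbonyl carbon C2 carries the oxygen and stands between two neighbours: the diazo carbon C8 on one side and the methylene carbon C3 on the other. C3 bears a trifluoromethyl group, and C8 bears one hydrogen and the chain of two nitrogens, N9 and then N7. The reaction as drawn is `O=[C:2]([CH:8]=[N+:9]=[N-:7])[CH2:3]C(F)(F)F>>[N:7]#[N:9].O=[C:2]=[CH:8][CH2:3]C(F)(F)F`. As drawn, from left to right, this step is a Wolff rearrangement.

In the reactant, C8 is double-bonded to N9, and N9 is double-bonded to the end nitrogen N7. N9 has a formal positive charge and N7 a formal negative charge, which leaves the molecule neutral as a whole. The three fluorines all sit on the carbon next to C3, one atom out from the reacting atoms. That carbon and its fluorines appear unchanged on both sides of the equation, as do the two hydrogens on C3 and the hydrogen on C8. The carbon-oxygen bond at C2 is drawn double on both sides.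

Two bonds break and one forms. C8-N9 breaks, and the two nitrogens leave as a neutral nitrogen molecule, with N9-N7 drawn as a triple bond. C3-C2 breaks as well. C3-C8 is the new bond, and C2-C8 rises to a double bond. The organic product is a ketene: C2 now bears only the oxygen and C8, each by a double bond, and C8 bears its hydrogen and the methylene carbon C3.

Both barriers count from the reactant at its lowest located minimum, at B3LYP-D3(BJ)/def2-SVP in the gas phase, with geometries and harmonic frequencies of that level; in this class one molecule passes through the saddle point. The energy that vibrations keep at absolute zero, the zero-point energy, differs between starting point and saddle point: that difference is added. In electronic energy 47.7 kcal/mol, with zero-point energy 43.7 kcal/mol: this reaction's correction comes to -4.0 kcal/mol. Four in five of 104 counted reactions of the class show a correction from -3.9 kcal/mol to -3.3 kcal/mol, median -3.6 kcal/mol. For a further reaction of the class: its electronic barrier less 3.6 kcal/mol, margin 0.3 kcal/mol: enough in at least four of five counted reactions. What the median correction gives here, 44.1 kcal/mol, misses the computed 43.7 kcal/mol by 0.4 kcal/mol: outside the margin. With the geometries unchanged, a better level, ωB97M-V/def2-TZVP, gives this step an electronic barrier of 36.8 kcal/mol.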